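Which bonds change in the step `Clc1ccc([C:8](c2ccc(Cl)cc2)=[O+:1][O-:4])cc1.[NH3:7]>>Clc1ccc([C:8](c2ccc(Cl)cc2)([O:1][OH:4])[NH2:7])cc1`, and what stands at the reacting atoms on each side? C8-N7 and O4-H7 have to be made, and N7-H7 has to be broken. As drawn, from left to right, this step is an addition of an N-H bond across a carbonyl oxide. The left side holds two molecules. One is the carbonyl oxide `[O-:4][O+:1]=[C:8](c1ccc(Cl)cc1)c1ccc(Cl)cc1`, in which C8 bears two para-chlorophenyl rings and a double bond to O1. O1 carries a formal positive charge, and O4, the terminal oxygen bonded to O1, carries a formal negative charge. The other molecule is ammonia, `[NH3:7]`, with N7 as its neutral nitrogen and H7 as one of its three hydrogens. The right side holds one molecule, `[NH2:7][C:8]([O:1][OH:4])(c1ccc(Cl)cc1)c1ccc(Cl)cc1`, a hydroperoxide with no formal charge on any atom. C8-N7 forms between the nitrogen of ammonia and the carbon of the carbonyl oxide, and C8 then has four single bonds, one of them to N7 and one to O1. C8-O1 drops to a single bond. N7-H7 breaks, and the former H7 is bonded to O4 on the right, where O4-H7 forms and the terminal oxygen becomes the hydroxyl end of the hydroperoxide group. N7 stands on the right as the amino group on C8, and O1 links C8 to O4. In this class two molecules become one; both reaction energies are taken between the separate, relaxed molecules of the two sides, the reactant side's energy being taken off the product side's; a single level serves throughout, B3LYP-D3(BJ)/def2-SVP in the gas phase, for geometries and harmonic frequencies too; free energies are for ideal gases at 298.15 K, each species at 1 atm; the entropy term of a correction is minus that temperature times the change of entropy, so a loss of entropy gives it a plus sign. The electronic reaction energy of this step, -40.3 kcal/mol, becomes -26.5 kcal/mol in free energy: the correction amounts to +13.8 kcal/mol. +11.2 kcal/mol is the entropy term by itself: two freely moving molecules have become one, which trades translation and rotation for vibration; the rest of the correction, +2.6 kcal/mol, is zero-point energy and thermal enthalpy. For the 30,148 computed steps of whatever class in which two molecules become one, the largest with 28 non-hydrogen atoms, the corrections have +18.1 kcal/mol as their median, and four in five of them lie from +16.0 kcal/mol to +19.8 kcal/mol; so the rule by the count of molecules reads, for a step of no known class: its electronic reaction energy plus 18.1 kcal/mol, with 2.1 kcal/mol as the margin. That margin comes from the classes counted, most of them cycloadditions, and does not hold for every class: many steps that join two molecules add only about 15 kcal/mol. Narrowed to this class (41 counted steps) the median correction is +15.8 kcal/mol and four in five fall between +13.9 kcal/mol and +17.2 kcal/mol; the step told here stands under that range. The reaction energy in free energy of a further step of this class is estimated as its electronic reaction energy plus 15.8 kcal/mol, the margin being 1.9 kcal/mol (how far that range reaches from its median: at least four in five of the counted steps stay within that margin); the two margins come from how far the corrections scatter; the error of the level itself is in neither. On this step, by the count of molecules alone, -40.3 kcal/mol plus 18.1 kcal/mol gives -22.2 kcal/mol, which lies 4.3 kcal/mol from the computed -26.5 kcal/mol: outside the count's margin of 2.1 kcal/mol. By the class's median, -40.3 kcal/mol plus 15.8 kcal/mol, the estimate for this step is -24.5 kcal/mol: a gap of 2.0 kcal/mol to the computed -26.5 kcal/mol, outside the class's margin of 1.9 kcal/mol; here the class's rule comes nearer.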